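Start with the bonds, and read them off the drawing: `CC(=O)[N-:1][N+:2](C)=[CH2:7].N#CC[C:5]#[CH:3]>>CC(=O)[N:1]1[N:2](C)[CH2:7][C:5](CC#N)=[CH:3]1`. What has to be made? C7-C5 forms, joining the methylene carbon to the alkyne carbon that bears the cyanomethyl group, and N1-C3 forms, joining the acetyl-bearing nitrogen to the terminal alkyne carbon. What has to give way? C7-N2 drops to a single bond. C5-C3, drawn triple on the left, stands double on the right. Look at the atoms as you go: N1 carries the negative formal charge and the acetyl group, N2 carries the positive formal charge and a methyl group. Trace the new bonds round and you get a five-membered ring of N1, N2, C7, C5 and C3 in the product. The step drawn here, read from left to right, is a 1,3-dipolar cycloaddition of an azomethine imine to an alkyne.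

Where was the geometry found? The saddle point and the minima on both sides were optimised at B3LYP-D3(BJ)/def2-SVP, and every other level you meet today is a single point on those same geometries. The setting, unless another is named: electronic energy, B3LYP-D3(BJ)/def2-SVP, the gas phase, with a barrier measured from the separated molecules. Two questions stand open. What does a change of level do to the barrier of this one saddle point? And what does it do to the reaction energy?

Take the shifts before the heights, one level at a time. Begin with the first single point. In electronic energy in the gas phase, the change from B3LYP-D3(BJ)/def2-SVP to B3LYP/6-31G(d)//B3LYP-D3(BJ)/def2-SVP raises the barrier, counted from the separated molecules, by 7.9 kcal/mol. Keep the name of the functional and change the basis set: what then? In electronic energy in the gas phase, the change from B3LYP-D3(BJ)/def2-SVP to B3LYP/def2-SVP//B3LYP-D3(BJ)/def2-SVP raises the barrier, counted from the separated molecules, by 8.2 kcal/mol. Now you change functional and basis set at once, and the third single point is the one to ask about. In electronic energy in the gas phase, the change from B3LYP-D3(BJ)/def2-SVP to M06-2X/def2-TZVP//B3LYP-D3(BJ)/def2-SVP raises the barrier, counted from the separated molecules, by 5.6 kcal/mol. And the last shift you have? In electronic energy in the gas phase, the change from B3LYP-D3(BJ)/def2-SVP to PBE0-D3(BJ)/def2-TZVP//B3LYP-D3(BJ)/def2-SVP raises the barrier, counted from the separated molecules, by 2.0 kcal/mol.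

With the shifts in hand, how high is the barrier itself at each level? The geometry's own level stands at the head of the list, the order stays the same, and one extra single point comes in just before the last. One set of structures, the saddle point and the minima on both sides as optimised at B3LYP-D3(BJ)/def2-SVP, gives a barrier in electronic energy above the separated molecules in the gas phase of 6.1 kcal/mol at B3LYP-D3(BJ)/def2-SVP, 14.0 kcal/mol at B3LYP/6-31G(d), 14.3 kcal/mol at B3LYP/def2-SVP, 11.7 kcal/mol at M06-2X/def2-TZVP, 5.1 kcal/mol at PBE0-D3(BJ)/def2-SVP and 8.1 kcal/mol at PBE0-D3(BJ)/def2-TZVP.

Now the other end of the step, product against reactants. The geometry's own level has a reaction energy of -67.9 kcal/mol between the separate, relaxed molecules of the two sides, in electronic energy at B3LYP-D3(BJ)/def2-SVP in the gas phase. Beside that stand a reaction energy of -60.5 kcal/mol between the separate, relaxed molecules of the two sides, in electronic energy at B3LYP/6-31G(d)//B3LYP-D3(BJ)/def2-SVP in the gas phase and a reaction energy of -60.4 kcal/mol between the separate, relaxed molecules of the two sides, in electronic energy at B3LYP/def2-SVP//B3LYP-D3(BJ)/def2-SVP in the gas phase. Next comes a reaction energy of -63.5 kcal/mol between the separate, relaxed molecules of the two sides, in electronic energy at M06-2X/def2-TZVP//B3LYP-D3(BJ)/def2-SVP in the gas phase. The two remaining single points give a reaction energy of -77.3 kcal/mol between the separate, relaxed molecules of the two sides, in electronic energy at PBE0-D3(BJ)/def2-SVP//B3LYP-D3(BJ)/def2-SVP in the gas phase and a reaction energy of -70.6 kcal/mol between the separate, relaxed molecules of the two sides, in electronic energy at PBE0-D3(BJ)/def2-TZVP//B3LYP-D3(BJ)/def2-SVP in the gas phase.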